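`C[C:9](=O)[NH2:3].N[N:1]=[CH2:6]`

Two bonds have to be made in this case, C9-C6 and N3-N1, and one bond, C9-N3, has to be broken. The whole change is written as `C[C:9](=O)[NH2:3].N[N:1]=[CH2:6]>>C[C:9](=O)[CH2:6][N:1](N)[NH2:3]`. The partners are the amide `C[C:9](=O)[NH2:3]`, in which the carbonyl carbon C9 carries the amino nitrogen N3, and `N[N:1]=[CH2:6]`, in which the methylene carbon C6 is doubly bonded to N1, which in turn bears an amino group. In the product `C[C:9](=O)[CH2:6][N:1](N)[NH2:3]` the acetyl carbon C9 is attached to C6, and the amino nitrogen N3 has moved onto N1. The link C6-N1 drops to a single bond. The four labelled atoms C9, C6, N1 and N3 are joined in sequence, so the reacting atoms form a ring of four atoms at the transition state.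

The drawn structures leave several matters open, and the discussion below is confined to what the computed path settles. Do the three bonds change in one go or in separate phases? Which of them moves first? Where on the path does the transition state lie? How high is the barrier?

Two conventions are needed for what comes next. Throughout, by bond order is meant the Wiberg bond order in the IAO basis. As to the energies, the level is B3LYP-D3(BJ)/def2-SVP in the gas phase and the energies are given in electronic energy, unless something else is named; a barrier is counted from the complex of the two partners.

The path is taken from the reactant end, and the things to look at there are the two separations across which bonds are to be made, and the amide link that is still in place. In the calculation, 1% into the stretch of the path in which the bonds change, the electronic energy at B3LYP-D3(BJ)/def2-SVP in the gas phase stands at 26.1 kcal/mol above the complex of the two partners; C9-C6 is 2.44 Å long (bond order 0.05), N3-N1 is 2.54 Å long (0.01), C9-N3 is 1.42 Å long (1.07).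

On the general course of the bond changes, along the path the bonds change in one stage. Within that course the sequence is resolved for the carbon-carbon bond against the nitrogen-nitrogen bond: along the path C9-C6 changes before N3-N1. The same question put for the amide link has this answer: along the path C9-N3 lags behind C9-C6. For the remaining pair, along the path N3-N1 and C9-N3 change together.

The location of the saddle point is the next question, and here the transition state lies at 54% of the stretch of the path in which the bonds change. In terms of bond progress, judged by how far the bond changes have come, the transition state is central.

The height of the saddle point is given at two levels of theory. The optimised path itself has a barrier in electronic energy above the complex of the two partners at B3LYP-D3(BJ)/def2-SVP in the gas phase that comes to 75.6 kcal/mol. A single-point evaluation on the same geometries yields a barrier in electronic energy above the complex of the two partners at ωB97M-V/def2-TZVP//B3LYP-D3(BJ)/def2-SVP in the gas phase that comes to 78.1 kcal/mol.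

What remains is the product end of the path, where the points of interest are the two newly joined atom pairs and the distance by which N3 has left C9. According to the computed profile, 99% into the stretch of the path in which the bonds change, the electronic energy at B3LYP-D3(BJ)/def2-SVP in the gas phase stands at 44.3 kcal/mol above the complex of the two partners; C9-C6 is 1.55 Å long (bond order 0.94), N3-N1 is 1.48 Å long (0.95), C9-N3 is 2.25 Å long (0.10).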